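The 2-thienyl member: `Clc1ccc([C:7]#[N+:5][S-:6])cc1.c1csc([C:8]#[CH:3])c1>>Clc1ccc(-[c:7]2[n:5][s:6][c:8](-c3cccs3)[cH:3]2)cc1`

The methyl member: `Clc1ccc([C:7]#[N+:5][S-:6])cc1.C[C:8]#[CH:3]>>C[c:8]1[s:6][n:5][c:7](-c2ccc(Cl)cc2)[cH:3]1`

Taken from left to right as drawn, the one reaction is a 1,3-dipolar cycloaddition of a nitrile sulfide to an alkyne and so is the other.

Same in both: the left-hand side holds the nitrile sulfide, a chain of C7, N5 and S6 with a para-chlorophenyl ring on C7, a triple bond C7-N5, a formal plus on N5 and a formal minus on S6. Its partner is a terminal alkyne with the triple bond C3-C8 and a hydrogen on C3.

The right-hand side is one molecule with a new five-membered ring, running C7, N5, S6, C8, C3 and closing back to C7. Two new bonds make that ring: C7-C3 and S6-C8. Nothing drawn on the left comes apart completely, but both triple bonds are gone: C7-N5 and C3-C8 are ring bonds on the right, each a double bond when the ring is drawn with alternating bonds. The formal charges on N5 and S6 are gone too.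

The changed group sits directly on C8, an atom whose bonds change. On the left, C8 is the alkyne carbon that bears no hydrogen; on the right, it is the ring carbon between S6 and C3. In the 2-thienyl member, that group is a five-membered sulfur-containing ring, joined to C8 through the carbon next to its sulfur. In the methyl member, it is a single carbon with three hydrogens.

Lower means further towards the negative; at 1.0 kcal/mol or less apart, two reaction energies are too close to call; neither kind of energy has structures of its own: structures and harmonic frequencies are those of B3LYP-D3(BJ)/def2-SVP; only the kind of energy changes; level and medium stay B3LYP-D3(BJ)/def2-SVP and the gas phase; one definition serves both members: right-hand side less left-hand side, taken between the separate, relaxed molecules of the two sides; in the zero-point-corrected energy each molecule's electronic energy is raised by the zero-point energy of its harmonic vibrations.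

The reaction energies in electronic energy are -81.2 kcal/mol (the 2-thienyl member) and -79.8 kcal/mol (the methyl member); the 2-thienyl member's reaction energy is the lower of the two, by 1.4 kcal/mol.

In the zero-point-corrected energy, -77.3 kcal/mol is computed as the reaction energy of the 2-thienyl member, -75.4 kcal/mol as that of the methyl member: the 2-thienyl member is lower in reaction energy by 1.9 kcal/mol.

The difference, the methyl member's reaction energy less the 2-thienyl member's, is itself a reaction energy: that of a formal exchange, the methyl member's reaction run forwards and the 2-thienyl member's run backwards.

The step from electronic energy to the zero-point-corrected energy changes the reaction energy of the 2-thienyl member by +3.9 kcal/mol and that of the methyl member by +4.4 kcal/mol; the difference reads +1.4 kcal/mol in electronic energy and +1.9 kcal/mol in the zero-point-corrected energy and so changes by 0.5 kcal/mol.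

Within the class (363 counted pairs from 281 reactions), the median sizes are 4.0 kcal/mol for the shift of a reaction energy and 0.1 kcal/mol for the change of a difference; in eight pairs out of ten the change stays at 0.3 kcal/mol or less; a lower member can be named in electronic energy in 186 pairs: in the zero-point-corrected energy the same member is lower in 178, the other in none, and the call is too close in 8; this pair is part of that count.

Given a further pair from this class, carry the difference in electronic energy over unchanged; eight times out of ten the difference in the zero-point-corrected energy lies within 0.3 kcal/mol of that; the ranking is kept in 178 of 186 ranked pairs; single reaction energies are shifted at least twice as much, 4.0 kcal/mol against 0.1 kcal/mol in the median; whether the harmonic treatment is right in itself, these counts do not say.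

This pair: a change of 0.5 kcal/mol in the difference, outside the 0.3 kcal/mol that covers eight pairs in ten; and the 2-thienyl member keeps the lower reaction energy from electronic energy to the zero-point-corrected energy.

How often such an estimate holds was counted on some computed cases of the class; for further cases it may hold less often.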